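`[C@H:9]1([O:4]C(=O)C)[C@@H:1]([O:7][C@H:8]([CH3:10])[C@@H:11]([C@@H:6]1[OH:3])[O:5]C(=O)[C@H](CC)C)[O:2]C(C)([C@@H]1CCC(C)=CC1)C`

I start at the edge of the ring. An ester oxygen, O5, sits on C11 and carries a branched butanoyl group. The free hydroxyl O3 sits on C6, and next along, O4 ties an acetate to C9. On C1, the ether oxygen O2 leads to a tertiary carbon that bears a methylcyclohexene ring. The methyl C10 hangs on C8. Now I draw the whole thing.

`[C@H:9]1([O:4]C(=O)C)[C@@H:1]([O:7][C@H:8]([CH3:10])[C@@H:11]([C@@H:6]1[OH:3])[O:5]C(=O)[C@H](CC)C)[O:2]C(C)([C@@H]1CCC(C)=CC1)C`

I walk the moving part atom by atom: C11-C8-O7-C1-C9-C6, with C6 bonded back to C11. O7 is the lone ring oxygen. What happens here is a tetrahydropyran ring moving out of its chair. I check where each group points. O5 on C11 is axial, C10 on C8 is equatorial, O2 on C1 is equatorial, O4 on C9 is equatorial and O3 on C6 is equatorial in the starting chair. I take my numbers from one place. Behind both geometries and energies stands OrbMol v2 (a neural network potential).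

The forecaster saw a sugar-type ring in a comfortable chair and took a plain ring of that size as the baseline. The substituents, the forecaster judged, would alter that baseline only modestly. Pushing through the transition region would eclipse the bonds around C9, C6 and C11, where adjacent oxygens sit, and flattening near C1 would disturb the favourable arrangement between O7 and O2, both adding slightly to the barrier. Against this the forecaster set the relief of the ester on C11 from its contacts with ring hydrogens, and the short bonds to O7, which seemed to make torsion in that part of the ring cheaper. The free hydroxyl O3, the forecaster supposed, could keep a contact with a neighbouring ester oxygen or carbonyl in both forms, for little net gain. The large tertiary ether on O2 would swing away and add little, while C10 stayed roughly outward. The forecaster therefore settled on values at the top of the plain ring's range for both the barrier and the twist-boat.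

Now I open the calculation. The potential imitates ωB97M-V/def2-TZVPD. Where does the ring go? A chair lies at the start and a twist-boat at the end. The ring's puckering amplitude is 0.58 Å in the chair, 0.55 Å at the transition state and 0.70 Å in the twist-boat. How tall is the pass? Gas-phase electronic energy is meant, counted from the first minimum. The path crosses a saddle point 7.1 kcal/mol above the start. The path began from a single starting conformer. I hold that against the forecast. The forecast of 11.0 kcal/mol for the barrier came out 3.9 kcal/mol too high. What about the end point? Counted from the start, the final form is 2.8 kcal/mol higher. The guess for the end minus the start, 6.0 kcal/mol, proved 3.2 kcal/mol too high. My ledger also holds 4.3 kcal/mol for the reverse step. This is the first leg of a ring inversion; the way on to the other chair was not computed. Whether this chair is the lower of the two was not computed.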